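`FC(F)[N+:8]([CH-:3][CH:6]=[CH2:5])=[CH2:9]`

C9-C5, C3-C6, N8-C9 and C6-C5 are the bonds that change in `FC(F)[N+:8]([CH-:3][CH:6]=[CH2:5])=[CH2:9]>>FC(F)[N:8]1[CH:3]=[CH:6][CH2:5][CH2:9]1`. As drawn, from left to right, this step is a 1,5-electrocyclisation of a C-vinyl azomethine ylide.

Note to self: read the reactant as one open chain of five heavy atoms, C9, N8, C3, C6, C5, in that order. C9 is a methylene end with a double bond to N8. N8 has the formal positive charge and carries the difluoromethyl group, whose carbon holds two fluorines and one hydrogen. C3 is also bonded to N8; it has one hydrogen and the formal negative charge. C6 has one hydrogen and is joined to C3 by a single bond as drawn. C5 is the second methylene end, with a double bond to C6. Neither chain end has a substituent. The molecule has no ring, and its two formal charges cancel to a neutral whole.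

Four bonds change as drawn. C9-C5 forms, joining the two methylene ends; it is the one bond that forms, and no bond breaks. C3-C6 rises to a double bond. N8-C9 drops to a single bond. C6-C5 drops to a single bond. The difluoromethyl group stays on N8, with its own bonds untouched.

The product is a five-membered ring of N8, C3, C6, C5 and C9, with its one double bond at C3-C6 and two methylene carbons side by side at C5 and C9. N8 is now a neutral nitrogen with three single bonds, one of them to the difluoromethyl carbon, and no formal charge remains at N8 or C3.

The geometries come from B3LYP-D3(BJ)/def2-SVP; the barriers, electronic energies in the gas phase, count from the reactant at its lowest located minimum. From B3LYP-D3(BJ)/def2-SVP to ωB97M-V/def2-TZVP this step's barrier goes from 8.2 kcal/mol to 6.7 kcal/mol: by -1.5 kcal/mol. The class's own record, 93 steps computed alike: a median move of -1.6 kcal/mol, eight of ten from -1.9 kcal/mol to -0.6 kcal/mol: this step lies inside that span. For a next step of this class computed alike: add the class's median to the barrier at B3LYP-D3(BJ)/def2-SVP and allow for 1.0 kcal/mol: in eight of ten or more of these steps the sum lay that near the barrier at ωB97M-V/def2-TZVP. For this step the sum is 6.6 kcal/mol and the barrier at ωB97M-V/def2-TZVP 6.7 kcal/mol: 0.1 kcal/mol apart, within the allowance; with nothing added the two barriers lie 1.5 kcal/mol apart; this step is one of the 93 steps counted.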